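In `CC(=O)O[C:2]1=[C:8](C)[CH2:1][O:6][C:7](=O)[CH2:5]1>>CC(=O)O[C:2]([C:8](C)=[CH2:1])=[CH2:5].O=[C:7]=[O:6]`, the bonds that have to break are C5-C7 and C1-O6.

The step drawn here, read from left to right, is a retro-hetero-Diels-Alder loss of carbon dioxide from a 3,6-dihydro-2-pyranone to a diene.

What is the molecule on the left? The reactant `CC(=O)O[C:2]1=[C:8](C)[CH2:1][O:6][C:7](=O)[CH2:5]1` is a cyclic ester: one six-membered ring with one oxygen in it and one carbon-carbon double bond. Its ring runs from C2 through C8, C1, O6, C7 and C5 back to C2, and the double bond lies between C2 and C8.

What sits at the atoms that take part? C2 carries an acetoxy group through that group's oxygen, and C8 carries a methyl group. C1 and C5 are methylene carbons, each with two hydrogens. C7 is the carbonyl carbon of the ring ester, with O6 as its single-bonded oxygen.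

What stands on the right? Two molecules: the diene `[CH2:1]=[C:8](C)[C:2](=[CH2:5])OC(C)=O` and carbon dioxide `O=[C:7]=[O:6]`. The diene's four-carbon chain runs C5, C2, C8, C1, with C5 and C1 at its ends. Carbon dioxide holds C7, O6 and the former carbonyl oxygen.

Which bonds differ in kind on the product side? C5-C2 rises to a double bond and C8-C1 rises to a double bond, while C2-C8 drops to a single bond. O6-C7 rises to a double bond, and C7 then has two double bonds to oxygen.

Throughout this class one molecule becomes two; both reaction energies are differences between the separate, relaxed molecules of the two sides, product side less reactant side; the level is B3LYP-D3(BJ)/def2-SVP in the gas phase, for geometries and harmonic frequencies too; 298.15 K, every species an ideal gas at 1 atm. For this step the calculation gives a reaction energy of 4.3 kcal/mol in electronic energy and of -9.9 kcal/mol in free energy: its correction is -14.2 kcal/mol. By itself the entropy term is -11.6 kcal/mol: each of the two products has translation and rotation of its own, where the one reactant had a single share; zero-point energy and thermal enthalpy make up the other -2.6 kcal/mol of the correction. Over all 8,144 computed steps in which one molecule becomes two, whatever their class, none larger than 24 non-hydrogen atoms, the middle one of the corrections is -15.1 kcal/mol; four in five stay between -17.1 kcal/mol and -13.3 kcal/mol; for a similar step of a class not counted here: take 15.1 kcal/mol off its electronic reaction energy; margin 2.0 kcal/mol. That margin comes from the steps counted, most of which lose a small molecule, and does not hold for every class: many steps that split a molecule take off about 18 kcal/mol. Counting this class alone, 492 steps give a median correction of -14.5 kcal/mol, four in five between -15.2 kcal/mol and -13.7 kcal/mol; this step's own correction lies inside that range. Knowing the class sharpens the estimate: take 14.5 kcal/mol off the electronic reaction energy of a further step to reach the one in free energy, margin 0.8 kcal/mol, that range's farthest reach from its median; a margin here is on the correction alone, not on the reaction energy's own accuracy. For this step the count of molecules alone leads to -10.8 kcal/mol, the calculation to -9.9 kcal/mol: a gap of 0.9 kcal/mol, inside the count's margin of 2.0 kcal/mol. With the class's median instead, 4.3 kcal/mol less 14.5 kcal/mol makes -10.2 kcal/mol, 0.3 kcal/mol away from the computed -9.9 kcal/mol, inside the class's margin of 0.8 kcal/mol; of the two the class's rule lands nearer.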